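The groups on and next to the reacting atoms can be read off the drawn reaction, `C/C(C1CCC1)=[C:3]1\[CH2:1][C:7](=O)[O:6]1>>CC(C1CCC1)=[C:3]=[O:6].O=[C:7]=[CH2:1]`. As drawn, from left to right, this step is a [2+2] cycloreversion of a 4-alkylidene beta-lactone to two ketenes.

Which atoms make up the ring of the reactant `C/C(=[C:3]1\[CH2:1][C:7](=O)[O:6]1)C1CCC1`? C3 is bonded to C1 and to O6, and C7 is bonded to C1 and to O6, so the ring has four members: two bonds from C3 and two from C7 close it through C1 and O6.

What does each ring atom bear? C3 carries no hydrogen, and its double bond outside the ring runs to an unlabelled carbon. That carbon bears a methyl group and a cyclobutyl group. C1 is a methylene carbon with two hydrogens. C7 is the carbonyl carbon of the lactone, and its carbonyl oxygen lies outside the ring. O6 is the ring oxygen, and it carries no further group. The bonds to the methyl and cyclobutyl groups stay as drawn on both sides of the reaction.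

Which bonds change, and what does each fragment become? C1-C3 and C7-O6 break, and these two ring bonds share no atom. C1-C7 rises to a double bond, and the methylene carbon C1 and the carbonyl carbon C7 now form the ketene `C=C=O`. O6-C3 rises to a double bond, and C3 now bears two double bonds in the ketene `CC(=[C:3]=[O:6])C1CCC1`, one to O6 and one to the carbon with the methyl and cyclobutyl groups.

On geometries from B3LYP-D3(BJ)/def2-SVP throughout: electronic energies in the gas phase, with barriers from the reactant at its lowest located minimum. Between B3LYP-D3(BJ)/def2-SVP and B3LYP-D3(BJ)/def2-TZVP this step's barrier moves by -4.2 kcal/mol: from 51.4 kcal/mol to 47.2 kcal/mol. In its class, 42 steps computed alike, the same change comes to -4.1 kcal/mol in the median and to between -4.5 kcal/mol and -3.4 kcal/mol in eight of ten: this step lies inside that span. For a next step of this class computed alike: add the class's median to the barrier at B3LYP-D3(BJ)/def2-SVP and allow for 0.7 kcal/mol: in eight of ten or more of these steps the sum lay that near the barrier at B3LYP-D3(BJ)/def2-TZVP. On this step itself 51.4 kcal/mol with the median added gives 47.3 kcal/mol, 0.1 kcal/mol from the 47.2 kcal/mol at B3LYP-D3(BJ)/def2-TZVP: within that allowance; without the median added the miss is 4.2 kcal/mol; this step is itself among the 42 steps counted.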